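In the labelled reactant `CC(C)(C)[C:3]#[N+:1][N-:8]/[CH:7]=[C:5](/C)[CH3:6]`, C3 bears a tert-butyl group and is drawn with a triple bond to N1, which carries the formal positive charge. N1 is bonded to N8, which carries the formal negative charge, and N8 is bonded to C7, a carbon with one hydrogen that is drawn double-bonded to C5. C5 bears two methyl groups, and one of them, C6, holds the hydrogen H6. The whole change is drawn as `CC(C)(C)[C:3]#[N+:1][N-:8]/[CH:7]=[C:5](/C)[CH3:6]>>CC(C)(C)/[CH:3]=[N:1]/[N:8]=[CH:7]\[C:5](C)=[CH2:6]`. In the labelled product `CC(C)(C)/[CH:3]=[N:1]/[N:8]=[CH:7]\[C:5](C)=[CH2:6]`, C3 carries the former H6 and the tert-butyl group, N1 and N8 carry no formal charge, and C5 keeps one methyl group beside C6, now a methylene end.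

As drawn, from left to right, this step is a [1,6] shift of hydrogen from a methyl group, cis to the dipole on the far carbon of the vinyl group, to the nitrile carbon of an N-vinyl nitrile imine, giving an azine. This shift is one of two rival steps of this nitrile imine, and this record does not show it to beat the other, ring closure to a 4H-pyrazole.

Counted along the chain, C6, C5, C7, N8, N1 and C3 are six atoms, so H6 passes between the two ends of that chain. In the drawing, H6-C3 forms and H6-C6 breaks. C6-C5 rises to a double bond, C7-N8 rises to a double bond, and C5-C7 drops to a single bond. N1-C3 is drawn triple on the left and double on the right. The drawings fix which atoms change partners; the place and the height of the transition state remain open.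

The level is B3LYP-D3(BJ)/def2-SVP in the gas phase, the energies are given in electronic energy and a barrier is counted from the minimum at the reactant end of the path, unless something else is named. The bond orders are of Wiberg's kind, in the IAO basis and the charges are IAO charges. Along the path the bonds change in one stage.

Where does the transition state lie? The transition state is reached at 53% of the stretch of the path in which the bonds change. The atom to look at there is H6, between C3 and C6. At 53% of the stretch of the path in which the bonds change, the electronic energy at B3LYP-D3(BJ)/def2-SVP in the gas phase is 20.6 kcal/mol above the minimum at the reactant end of the path, with H6-C3 at 1.38 Å (bond order 0.43), H6-C6 at 1.35 Å (0.49).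

How high is the barrier? The calculation finds a barrier that comes to 20.6 kcal/mol in electronic energy above the minimum at the reactant end of the path at B3LYP-D3(BJ)/def2-SVP in the gas phase. Beside it stands a barrier that comes to 21.7 kcal/mol in electronic energy above the minimum at the reactant end of the path at ωB97M-V/def2-TZVP//B3LYP-D3(BJ)/def2-SVP in the gas phase.

How far have the two bonds to H6 moved in bond order at the transition state? At the transition state the two forming and breaking bonds stand, on average, at 48% of their change in bond order; under 40% counts as early and over 60% as late, so it is central; the per cent of the stretch measures something else, the place on the way.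

The same three atoms, H6, C3 and C6, are the ones to look at next. At 99% of the stretch of the path in which the bonds change, the electronic energy at B3LYP-D3(BJ)/def2-SVP in the gas phase is 4.9 kcal/mol above the minimum at the reactant end of the path, with H6-C3 at 1.10 Å (bond order 0.87), H6-C6 at 2.02 Å (0.04). At 99% of that stretch the path is not yet at its end: the energy there lies 27.8 kcal/mol above the minimum at the product end of the path. The step comes out with a reaction energy of -22.9 kcal/mol in electronic energy between the minima at the two ends of the path at B3LYP-D3(BJ)/def2-SVP in the gas phase.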